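`COC/[CH:6]=[CH:3]/[CH:9]=[CH2:1].[CH2:8]=[CH2:4]`

Student: How high is the barrier for this cycloaddition, and how does the number depend on the level at which it is evaluated?

Tutor: Begin with the bonds. C1-C8 forms and C6-C4 forms; these are the two new bonds between the diene `[CH2:1]=[CH:9]/[CH:3]=[CH:6]/COC` and ethene `[CH2:8]=[CH2:4]`. Within the diene, C1-C9 drops to a single bond and C3-C6 drops to a single bond, while C9-C3 rises to a double bond. In ethene, C8-C4 drops to a single bond. With labels the whole step is `COC/[CH:6]=[CH:3]/[CH:9]=[CH2:1].[CH2:8]=[CH2:4]>>COC[C@@H:6]1[CH:3]=[CH:9][CH2:1][CH2:8][CH2:4]1`. The methoxymethyl group stands on C6, which becomes a stereocentre of the product `COC[C@@H]1C=CCCC1`, a cyclohexene as drawn. At the saddle point the reacting atoms form a ring of six atoms.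

The saddle point and the minima on both sides were optimised at B3LYP-D3(BJ)/def2-SVP. Every other level is a single point on those geometries. Before any energy, a convention: what follows is electronic energy at B3LYP-D3(BJ)/def2-SVP in the gas phase wherever nothing else is named, with each barrier counted from the separated molecules.

What does each change of level do to the barrier of this step? How high does the barrier stand at each of them? And what does the reaction energy look like at each level?

Take the shifts in turn, starting with the level that carries the same functional name. For the first change of level, going from B3LYP-D3(BJ)/def2-SVP to B3LYP/6-31G(d)//B3LYP-D3(BJ)/def2-SVP, in electronic energy in the gas phase, raises the barrier, counted from the separated molecules, by 7.3 kcal/mol (this shift includes the effect of dropping the dispersion correction). Next comes the other family of levels, where going from B3LYP-D3(BJ)/def2-SVP to M06-2X/6-311+G(d,p)//B3LYP-D3(BJ)/def2-SVP, in electronic energy in the gas phase, raises the barrier, counted from the separated molecules, by 3.6 kcal/mol. With the remaining basis set, going from B3LYP-D3(BJ)/def2-SVP to M06-2X/def2-TZVP//B3LYP-D3(BJ)/def2-SVP, in electronic energy in the gas phase, raises the barrier, counted from the separated molecules, by 5.0 kcal/mol.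

Now the barriers themselves, in the same order. As the calculation has it, on the geometries optimised at B3LYP-D3(BJ)/def2-SVP, the saddle point's and those of the minima on both sides, the barrier in electronic energy above the separated molecules in the gas phase comes to 15.6 kcal/mol at B3LYP-D3(BJ)/def2-SVP, 22.9 kcal/mol at B3LYP/6-31G(d), 19.3 kcal/mol at M06-2X/6-311+G(d,p) and 20.6 kcal/mol at M06-2X/def2-TZVP.

The reaction energies get a paragraph of their own. At the geometry's own level the step has a reaction energy of -47.3 kcal/mol in electronic energy between the separate, relaxed molecules of the two sides at B3LYP-D3(BJ)/def2-SVP in the gas phase. The first single point yields a reaction energy of -41.4 kcal/mol in electronic energy between the separate, relaxed molecules of the two sides at B3LYP/6-31G(d)//B3LYP-D3(BJ)/def2-SVP in the gas phase. Then comes a reaction energy of -47.9 kcal/mol in electronic energy between the separate, relaxed molecules of the two sides at M06-2X/6-311+G(d,p)//B3LYP-D3(BJ)/def2-SVP in the gas phase. The list closes with a reaction energy of -46.1 kcal/mol in electronic energy between the separate, relaxed molecules of the two sides at M06-2X/def2-TZVP//B3LYP-D3(BJ)/def2-SVP in the gas phase.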